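On seeing `C(Nc1cc(ccc1)Cl)(=O)/C=C/c1ccc([c:6](c1)[O-:9])N.C[CH2:2][Br:7]>>C(/c1ccc([c:6](c1)[O:9][CH2:2]C)N)=C\C(Nc1cccc(c1)Cl)=O.[Br-:7]`, the forecaster pictured O9 attacking C2 from the side opposite Br7, with bromide leaving in the same motion. The drawing shows a displacement of halide from an alkyl halide by an aryloxide. As drawn, O9-C2 forms and C2-Br7 breaks. The amino group, the vinyl amide arm and the chlorophenyl ring appear unchanged on both sides.

A synthetic chemist would ask first how hard this attack should be. The forecaster reasoned that the two reactants would attract each other through the charge, and that the transition state should give up part of that attraction. The forecaster thought the spread of charge into the ring should make this oxygen less reactive than an alkoxide. It expected little charge to drain from O9 into the vinyl amide arm at its meta position. The forecaster thought the neighbouring amino group should raise the nucleophilicity a little. A hydrogen of that amino group might also lean toward O9 and hold the charge, and that should cost something at the saddle point. The forecaster concluded that these effects should roughly cancel. It also expected the extended molecule to help disperse the charge. The forecaster reasoned that the methyl group on C2 would get in the way of the attack and raise the barrier.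

Then came the lengths. The forecaster reasoned that a strong ether bond and a stable bromide should make the step give off energy. It expected C2-Br7 to be clearly stretched at the saddle point. It expected O9-C2 to remain long there, compared with the same bond in the product.

Now for the calculation. Behind both energies and geometries stands OrbMol v2, which is a neural network potential. Gas-phase electronic energy is meant, counted from the partners' complex, except where stated.

The height of the step comes first, and the computation yields a 12.0 kcal/mol barrier. The blind forecast of 16.0 kcal/mol for the barrier proved 4.0 kcal/mol too high. The path was followed from one initial conformer.

Next is the line of attack at the reacting carbon, where the computed structure shows an angle O9-C2-Br7 of 159° at the saddle point. Charges and Wiberg bond orders were taken from GFN2-xTB. For the two reacting bonds the computation finds O9-C2 with a bond order of 0.30 at the saddle point and C2-Br7 with a bond order of 0.54. Beside them stands C6-O9 with a bond order of 1.28. On charge, the substrate has given up charge at the saddle point, and the bromoethane has taken up charge at the saddle point.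

That leaves the distances. On the leaving side, the computed structures have a C2-Br7 length of 1.98 Å at the start of the path and C2-Br7 at 2.41 Å at the saddle point. The forecast of 2.37 Å for C2-Br7 was 0.04 Å too short. On the attacking side, the computed structures have O9-C2 measuring 1.43 Å at the product end of the path and O9-C2 at 2.16 Å at the saddle. The forecast of 2.02 Å for O9-C2 was 0.14 Å too short. The potential was built to copy ωB97M-V in def2-TZVPD.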